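Question: for the addition of `[CH2:2]=[CH:4]C(=O)C(F)(F)F` to `CS[c:9]1[cH:3][cH:8][cH:5]o1`, state what "the barrier" of the saddle point is and how the quoted value depends on the starting point of the count and on the level of theory.

Two bonds have to be made. C9-C2 forms, and C5-C4 forms. C9 is the ring carbon that bears the methylthio group, and C5 is the other ring carbon next to the oxygen. C2 is the methylene end of the alkene, and C4 bears the trifluoroacetyl group. Within the five-membered ring, C9-C3 drops to a single bond, C8-C5 drops to a single bond, and C3-C8 rises to a double bond. In the alkene, C2-C4 drops to a single bond. The whole change is written `CS[c:9]1o[cH:5][cH:8][cH:3]1.O=C(C(F)(F)F)[CH:4]=[CH2:2]>>CS[C@:9]12O[C@H:5]([CH:8]=[CH:3]1)[C@H:4](C(=O)C(F)(F)F)[CH2:2]2`, and the product is `CS[C@@]12C=C[C@@H](O1)[C@H](C(=O)C(F)(F)F)C2`. At the transition state the reacting atoms form a ring of six atoms, in the endo arrangement with the enone s-cis.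

How high is this one saddle point, and above what? A convention comes before any value: unless something else is named, an energy here is an electronic energy at ωB97M-V/def2-TZVP on geometries from B3LYP-D3(BJ)/def2-SVP in the gas phase, and a barrier is counted from the separated molecules. Under this convention the calculation gives a barrier of 13.8 kcal/mol in electronic energy above the separated molecules at ωB97M-V/def2-TZVP//B3LYP-D3(BJ)/def2-SVP in the gas phase.

What does the value become when the count starts from the complex that the two molecules form? The same saddle point then has a barrier of 18.3 kcal/mol in electronic energy above the complex of the two partners at ωB97M-V/def2-TZVP//B3LYP-D3(BJ)/def2-SVP in the gas phase. How far apart do the two zeros lie? By the computed energies, counted from the complex of the two partners the barrier in electronic energy at B3LYP-D3(BJ)/def2-SVP in the gas phase is 7.8 kcal/mol higher than counted from the separated molecules. Keep basis-set superposition in mind: with a double-zeta basis, partners that sit close use each other's basis functions, so the complex and the saddle point both come out a few kcal/mol too low relative to the separated molecules.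

What do other levels give on the same geometries? Side by side, on the geometries optimised at B3LYP-D3(BJ)/def2-SVP, the saddle point's and those of the minima on both sides, the barrier in electronic energy above the separated molecules in the gas phase comes to 8.4 kcal/mol at B3LYP-D3(BJ)/def2-SVP, 18.7 kcal/mol at B3LYP/6-31G(d), 8.2 kcal/mol at B3LYP-D3(BJ)/6-31G(d), 5.6 kcal/mol at PBE0-D3(BJ)/def2-SVP and 13.8 kcal/mol at ωB97M-V/def2-TZVP. How far does each step away move the value? In the calculation, going from B3LYP-D3(BJ)/def2-SVP to B3LYP/6-31G(d)//B3LYP-D3(BJ)/def2-SVP, in electronic energy in the gas phase, raises the barrier, counted from the separated molecules, by 10.3 kcal/mol. Next, going from B3LYP-D3(BJ)/def2-SVP to B3LYP-D3(BJ)/6-31G(d)//B3LYP-D3(BJ)/def2-SVP, in electronic energy in the gas phase, moves the barrier, counted from the separated molecules, by 0.2 kcal/mol, which counts as about the same. Finally, going from B3LYP-D3(BJ)/def2-SVP to PBE0-D3(BJ)/def2-SVP//B3LYP-D3(BJ)/def2-SVP, in electronic energy in the gas phase, lowers the barrier, counted from the separated molecules, by 2.8 kcal/mol.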